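In `C[c:1]1[n:6][n:5](-c2cccnc2)[c:4](=O)[o:9]1>>C[C:1]#[N+:6][N-:5]c1cccnc1.O=[C:4]=[O:9]`, the bonds that have to be broken are C1-O9 and N5-C4, and no new bond joins two atoms that were apart. The step drawn here, read from left to right, is a loss of carbon dioxide from a 1,3,4-oxadiazol-2(3H)-one to a nitrile imine.

The reactant `Cc1nn(-c2cccnc2)c(=O)o1` holds two rings, a five-membered heterocycle and a six-membered pyridine, joined by one single bond. In labelled form, `C[c:1]1[n:6][n:5](-c2cccnc2)[c:4](=O)[o:9]1`, the five-membered ring runs C1, N6, N5, C4, O9 and back to C1. C1 carries a methyl group and has ring bonds to N6 and O9. N5 carries the pyridine ring, attached through a ring carbon one atom removed from the pyridine nitrogen. None of the bonds of that pyridine ring changes in this step. C4 lies between N5 and O9 and carries an exocyclic carbonyl oxygen, which has no label. N6 and O9 carry no substituent.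

Cutting C1-O9 and N5-C4 opens the five-membered ring at two places, so the molecule separates into two fragments. One fragment is C4 with O9 and the carbonyl oxygen. The other holds C1, N6 and N5 with the methyl group and the pyridine ring.

The small product `O=[C:4]=[O:9]` is carbon dioxide: C4-O9 rises to a double bond, and C4 now bears two doubly bonded oxygens. The other product, `C[C:1]#[N+:6][N-:5]c1cccnc1`, has an open chain of C1, N6 and N5 in place of the five-membered ring. C1-N6 is drawn there as a triple bond, N6 bears a formal positive charge, and N5 bears a formal negative charge beside the pyridine ring.

B3LYP-D3(BJ)/def2-SVP, gas phase, for energies, geometries and harmonic frequencies alike; in this class one molecule passes through the saddle point, and both barriers count from the reactant at its lowest located minimum. Zero-point energy is what a molecule's vibrations keep at absolute zero; a barrier takes in its change from starting point to saddle point. This reaction's barrier: 53.1 kcal/mol in electronic energy, 49.5 kcal/mol with zero-point energy; the correction is -3.6 kcal/mol. Over 83 counted reactions of the class: a median of -3.3 kcal/mol, -3.6 kcal/mol to -3.0 kcal/mol for four in five. Among these reactions a correction of -3.3 kcal/mol brought the electronic barrier to the one with zero-point energy, within a margin of 0.3 kcal/mol, in at least four cases in five. Here: 49.8 kcal/mol with the median correction, 49.5 kcal/mol by the calculation: 0.3 kcal/mol apart, inside the margin.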